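What exactly is "the barrier" of this step, when one saddle point can be quoted as several different numbers?

Take the step as drawn, `c1ccc([N+:5](=[CH2:2])[O-:1])cc1.CS[C:7]#[C:3]C>>CS[C:7]1=[C:3](C)[O:1][N:5](c2ccccc2)[CH2:2]1`. Two bonds form, C2-C7 and O1-C3. No bond breaks outright. C2-N5 drops to a single bond, and C7-C3 drops to a double bond. Look at the atoms involved. C2 is a methylene carbon on N5, and O1 is the oxygen on N5. O1 carries the negative formal charge and N5 the positive one, and N5 also holds the phenyl ring. C7 and C3 are the two ends of the triple bond: C7 bears the methylthio group and C3 the methyl group. The product carries a ring of five atoms. As drawn, from left to right, this step is a 1,3-dipolar cycloaddition of a nitrone to an alkyne.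

A barrier is a difference, so it has two ends: the saddle point and a zero. That gives us our questions. How high does the saddle point stand? From which zero is that height counted? And how does the height move when the same geometries go to other levels?

We need a convention before any energy: the level is ωB97M-V/def2-TZVP//B3LYP-D3(BJ)/def2-SVP in the gas phase, the energies are given in electronic energy and a barrier is counted from the separated molecules, unless something else is named. For this step the calculation finds an 8.3 kcal/mol barrier above the separated molecules, in electronic energy at ωB97M-V/def2-TZVP//B3LYP-D3(BJ)/def2-SVP in the gas phase.

Now the starting point. A second zero gives the step a 15.0 kcal/mol barrier above the complex of the two partners, in electronic energy at ωB97M-V/def2-TZVP//B3LYP-D3(BJ)/def2-SVP in the gas phase. How far apart do the two zeros lie? Counted from the complex of the two partners the barrier in electronic energy at B3LYP-D3(BJ)/def2-SVP in the gas phase is 9.1 kcal/mol higher than counted from the separated molecules. One caution: in a basis of this size each partner borrows the other's basis functions once the two are close, which lowers the complex and the transition state by a few kcal/mol against the separated molecules (basis-set superposition).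

Next, leave every geometry as it stands and change the level. Side by side, on the geometries optimised at B3LYP-D3(BJ)/def2-SVP, the saddle point's and those of the minima on both sides, the barrier in electronic energy above the separated molecules in the gas phase comes to 3.5 kcal/mol at B3LYP-D3(BJ)/def2-SVP, 7.5 kcal/mol at B3LYP-D3(BJ)/def2-TZVP, 5.8 kcal/mol at M06-2X/6-31G(d), 2.5 kcal/mol at PBE0-D3(BJ)/def2-SVP and 8.3 kcal/mol at ωB97M-V/def2-TZVP. Now look at each change on its own: in electronic energy in the gas phase, the change from B3LYP-D3(BJ)/def2-SVP to B3LYP-D3(BJ)/def2-TZVP//B3LYP-D3(BJ)/def2-SVP raises the barrier, counted from the separated molecules, by 4.0 kcal/mol. Then, in electronic energy in the gas phase, the change from B3LYP-D3(BJ)/def2-SVP to M06-2X/6-31G(d)//B3LYP-D3(BJ)/def2-SVP raises the barrier, counted from the separated molecules, by 2.3 kcal/mol. And in electronic energy in the gas phase, the change from B3LYP-D3(BJ)/def2-SVP to PBE0-D3(BJ)/def2-SVP//B3LYP-D3(BJ)/def2-SVP moves the barrier, counted from the separated molecules, by 1.0 kcal/mol: the two values count as about the same.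

Where does the step lead? The path has a reaction energy that comes to -46.9 kcal/mol between the minima at the two ends of the path, in electronic energy at B3LYP-D3(BJ)/def2-SVP in the gas phase. It also has a reaction energy that comes to -48.5 kcal/mol between the minima at the two ends of the path, in electronic energy at ωB97M-V/def2-TZVP//B3LYP-D3(BJ)/def2-SVP in the gas phase.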